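`C[BH-:6](C)[N+:9](c1ccco1)=[CH2:5]`

Begin with what stays the same in both reactions. In each, a boron atom, B6, carries two methyl groups and a hydrogen, H6, and is bonded to N9. N9 is joined by a double bond to a methylene carbon, C5. As drawn, N9 bears a formal positive charge and B6 a formal negative one. Here is the 2-furyl member, `C[BH-:6](C)[N+:9](c1ccco1)=[CH2:5]>>C[B:6](C)[N:9](c1ccco1)[CH3:5]`, and here is the 3-chlorophenyl member, `C[BH-:6](C)[N+:9](c1cccc(Cl)c1)=[CH2:5]>>C[B:6](C)[N:9](c1cccc(Cl)c1)[CH3:5]`.

What has to happen? H6 moves across from B6 to C5. H6-C5 forms, B6-H6 breaks, and C5-N9 drops to a single bond.

And what differs? Only the group on N9: 2-furyl in one reaction, 3-chlorophenyl in the other. Now look at where that group sits. As drawn, N9 keeps its neighbours from start to end, and it is bonded to C5, which gains H6, and to B6, which loses H6. You therefore have the varied group right beside the reacting atoms, with N9 between it and each of them.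

That leaves you with two open questions. What does the swap do to the barrier? And what does it do to the bonds at the transition state?

Take the barrier. What follows is electronic energy at ωB97M-V/def2-TZVP on geometries from B3LYP-D3(BJ)/def2-SVP in the gas phase, with each barrier counted from the reactant at its lowest located minimum, wherever nothing else is named. In the calculation, going from the 3-chlorophenyl member to the 2-furyl member lowers the barrier in electronic energy above the reactant at its lowest located minimum at ωB97M-V/def2-TZVP//B3LYP-D3(BJ)/def2-SVP in the gas phase by 2.6 kcal/mol, from 24.9 kcal/mol to 22.3 kcal/mol.

Now go to the transition states. Where on the path does each one stand? As computed, the transition state is early in both members.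

Next, the bonds, one at a time. Start at C5, the neighbour of N9 that receives the hydrogen, and ask how far H6-C5 has come in each member. Then move to B6, the other neighbour of N9, and ask the same of B6-H6. How evenly do the two bonds change? The bond orders are of Wiberg's kind, in the IAO basis, at B3LYP-D3(BJ)/def2-SVP. In the calculation, the two members are about the same in the mean share of their change in bond order that the two forming and breaking bonds have made, the share of its change in bond order that H6-C5 has made, the share of its change in bond order that B6-H6 has made and the synchronicity, all at the transition state.

Where does the step end? You arrive at a structure like `C[B:6](C)[N:9]([CH3:5])c1ccco1`, with the former H6 on C5 as part of a new methyl group and B6 bonded to N9 and its two methyl groups. For the two members, the reaction energy in electronic energy between the reactant and the product, each at its lowest located minimum at ωB97M-V/def2-TZVP//B3LYP-D3(BJ)/def2-SVP in the gas phase for the 3-chlorophenyl member, -38.5 kcal/mol, and that for the 2-furyl member, -39.3 kcal/mol, are about the same.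

One question remains for you: how do the two barriers look at the level of the geometries themselves? In the calculation, the barrier in electronic energy above the reactant at its lowest located minimum at B3LYP-D3(BJ)/def2-SVP in the gas phase for the 2-furyl member, 23.5 kcal/mol, is lower than that for the 3-chlorophenyl member, 24.6 kcal/mol.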